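Which groups sit at the reacting atoms of this step, and which bonds appear between them?

Start with the drawing, and read off what each reacting atom carries: `C[N-:3][N+:7]#[C:1]C(F)(F)F.c1cc(C[C:5]#[CH:6])co1>>C[n:3]1[n:7][c:1](C(F)(F)F)[c:5](Cc2ccoc2)[cH:6]1`.

As drawn, from left to right, this step is a 1,3-dipolar cycloaddition of a nitrile imine to an alkyne.

The nitrile imine on the left is a chain of three heavy atoms. N3 carries a methyl group and the formal negative charge. N7, in the middle, has the formal positive charge and is joined to C1 by a triple bond. C1 carries a trifluoromethyl group.

Its partner is a terminal alkyne with a triple bond between C5 and C6. C6 carries one hydrogen. C5 carries a methylene group, and that methylene is attached to a furan ring, a ring of four carbons and one oxygen. The attachment is through a ring carbon that has no bond to the oxygen.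

On the right stands one molecule, a pyrazole, and its five-membered ring is made of N3, N7, C1, C5 and C6. Two bonds are new, C1-C5 and N3-C6. No bond between the labelled atoms is gone: C1-N7 and C5-C6, each drawn triple on the left, are ring bonds on the right, and N3-N7 is a ring bond as well. The product has no formal charges.

Around the new ring, the carbon with the trifluoromethyl group stands next to the carbon with the furan-bearing methylene. The nitrogen with the methyl group stands next to the carbon with the hydrogen.

A reaction energy is the difference between the separate, relaxed molecules of the two sides; all energies are electronic energies in the gas phase; both levels are run on one set of geometries, from B3LYP-D3(BJ)/def2-SVP.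

This step's reaction energy is -114.3 kcal/mol at M06-2X/def2-TZVP and -117.9 kcal/mol at ωB97M-V/def2-TZVP: the reaction energy shifts by -3.6 kcal/mol.

For this class (384 counted steps), the shift has its median at -4.0 kcal/mol; -5.1 kcal/mol to -3.1 kcal/mol holds eight of ten; this step, one of those counted, lies inside that span.

Given a further step of the class, its reaction energy at M06-2X/def2-TZVP less 4.0 kcal/mol stands for the one at ωB97M-V/def2-TZVP; the margin is 1.1 kcal/mol, that span's farthest reach from its median; such a margin covers the move from one level to the other and says nothing of the error left at the second.

Worked on this step, -114.3 kcal/mol less 4.0 kcal/mol makes -118.3 kcal/mol, against -117.9 kcal/mol at ωB97M-V/def2-TZVP; the difference, 0.4 kcal/mol, is inside the margin.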